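I start with what is drawn. The diene of the acetoxy member is `[CH2:9]=[CH:4]/[CH:8]=[CH:7]/OC(C)=O`, and its partner is `[CH2:5]=[CH:1]C#N`. The methoxy member has the diene `[CH2:9]=[CH:4]/[CH:8]=[CH:7]/OC` and meets the same partner. In both, an oxygen sits directly on C7. C7 is one end of the diene and takes part in a new bond. What varies is the group on that oxygen: an acetyl group in one case, a methyl group in the other. The cyano group sits on C1. Two bonds form: C9-C1 forms and C7-C5 forms. That closes a ring of six atoms, endo in both members.

Now the expectation from the structures alone. The forecaster reasoned that the lone pair on the ether oxygen would be free to feed into the diene. It reasoned that the ester oxygen would share its lone pair with the carbonyl group and would give the diene less. The forecaster expected the methoxy member to have the lower barrier, and it guessed a gap of some size between the two.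

I need energies now, and a convention for them: the level is ωB97M-V/def2-TZVP//B3LYP-D3(BJ)/def2-SVP in the gas phase and the energies are given in electronic energy, unless something else is named; a barrier is counted from the separated molecules. On which member comes out below: the blind forecast that the methoxy member would have the lower barrier does not hold: the barrier in electronic energy above the separated molecules at ωB97M-V/def2-TZVP//B3LYP-D3(BJ)/def2-SVP in the gas phase for the methoxy member, 20.5 kcal/mol, is higher than that for the acetoxy member, 17.9 kcal/mol. I write the difference down plainly: the barrier in electronic energy above the separated molecules at ωB97M-V/def2-TZVP//B3LYP-D3(BJ)/def2-SVP in the gas phase of the acetoxy member lies 2.6 kcal/mol below that of the methoxy member. The blind forecast of 2.5 kcal/mol for the gap by which the methoxy member would lie below the other, both barriers taken in electronic energy above the separated molecules at ωB97M-V/def2-TZVP//B3LYP-D3(BJ)/def2-SVP in the gas phase, came out 5.1 kcal/mol too large.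

Next I look at each saddle point. The changed group hangs on C7. I ask about C7-C5, then about C9-C1 at the other end. For anything about progress I fix the meaning of the words: the bond orders are of Wiberg's kind, in the IAO basis, at B3LYP-D3(BJ)/def2-SVP. Side by side, the two members are about the same in the C7-C5 distance, the share of its change in bond order that C9-C1 has made and the share of its change in bond order that C7-C5 has made, all at the transition state. I commit to that and move to the other new bond. There, C9-C1 at the transition state of the methoxy member, 2.25 Å, is shorter than that bond at the transition state of the acetoxy member, 2.33 Å. Within the acetoxy member, C9-C1 at the transition state of the acetoxy member, 2.33 Å, is longer than C7-C5, 2.16 Å. Within the methoxy member, C7-C5 at the transition state of the methoxy member, 2.18 Å, is shorter than C9-C1, 2.25 Å, and at the transition state of the methoxy member, C7-C5 and C9-C1 are about equally far along. As for position on the path, the transition state is early in both members. At the far end of the step, the reaction energy in electronic energy between the separate, relaxed molecules of the two sides at ωB97M-V/def2-TZVP//B3LYP-D3(BJ)/def2-SVP in the gas phase for the acetoxy member, -47.6 kcal/mol, is lower than that for the methoxy member, -42.5 kcal/mol.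

One thing remains. Which C9-C1 distance goes with which barrier?

In this pair the lower barrier in electronic energy above the separated molecules at ωB97M-V/def2-TZVP//B3LYP-D3(BJ)/def2-SVP in the gas phase goes with the longer C9-C1 distance at the transition state.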